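`CO[C:1](=[O:3])[N-:4][N+:7]#[C:5]c1ccc(C(F)(F)F)cc1>>CO[c:1]1[o:3][c:5](-c2ccc(C(F)(F)F)cc2)[n:7][n:4]1`

`COC[C:5]#[N+:7][N-:4][C:1](OC)=[O:3]>>COC[c:5]1[n:7][n:4][c:1](OC)[o:3]1`

One class holds both reactions shown: taken from left to right as drawn, either one is a ring closure of an N-acyl nitrile imine to a 1,3,4-oxadiazole.

Both members share the five reacting atoms O3, C1, N4, N7 and C5, which form an open chain on the left-hand side, and both carry a methoxy group on C1. On the left-hand side of each reaction stands a single molecule. In it, the carbonyl carbon C1 is double-bonded to O3 and single-bonded to N4; N4 bears a formal negative charge, and its neighbour N7 bears a formal positive charge and is triple-bonded to C5. On the right-hand side of each reaction also stands a single molecule, with a five-membered oxadiazole ring and no formal charges. The right-hand side has one bond that the left-hand side has not: C5-O3, the new bond that closes the ring. No bond between two of these atoms is gone. Written with localised double bonds, the ring shows three further changes: C1-O3 drops to a single bond, N4-C1 rises to a double bond, and C5-N7, triple on the left-hand side, is double on the right-hand side. The one changed group sits on C5, an atom whose bonds change, on both sides of each reaction. In the 4-(trifluoromethyl)phenyl member, C5 bears a benzene ring through one ring carbon, and the trifluoromethyl group stands further off, on the ring carbon opposite that attachment. In the methoxymethyl member, C5 bears a methylene carbon, and the methoxy oxygen of that group stands next to this carbon.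

Lower means more negative or less positive, and a lower member is named only where the two differ by more than 1.0 kcal/mol; one definition serves both members: right-hand side less left-hand side, taken between the reactant and the product, each at its lowest located minimum; reactants and products keep the structures optimised at B3LYP-D3(BJ)/def2-SVP, at whichever level their energy is computed; the reaction energies compared are electronic ones, for the gas phase.

At M06-2X/def2-TZVP the 4-(trifluoromethyl)phenyl member shows a reaction energy of -31.5 kcal/mol, the methoxymethyl member one of -27.5 kcal/mol; the two differ by 4.0 kcal/mol, with the 4-(trifluoromethyl)phenyl member the lower.

At ωB97M-V/def2-TZVP, -34.9 kcal/mol is computed as the reaction energy of the 4-(trifluoromethyl)phenyl member, -30.3 kcal/mol as that of the methoxymethyl member: the 4-(trifluoromethyl)phenyl member is lower in reaction energy by 4.6 kcal/mol.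

Run the methoxymethyl member's reaction forwards and the 4-(trifluoromethyl)phenyl member's backwards, on paper: the energy of that exchange is the methoxymethyl member's reaction energy less the 4-(trifluoromethyl)phenyl member's.

On going from M06-2X/def2-TZVP to ωB97M-V/def2-TZVP the reaction energy of the 4-(trifluoromethyl)phenyl member shifts by -3.4 kcal/mol, the one of the methoxymethyl member by -2.8 kcal/mol; that takes the difference from +4.0 kcal/mol to +4.6 kcal/mol: a change of 0.6 kcal/mol.

From 53 reactions of this class 56 pairs were formed and counted: signs aside, the median is 3.4 kcal/mol for a reaction energy's shift and 0.1 kcal/mol for a difference's change, and 0.3 kcal/mol bounds the change in eight pairs out of ten; 33 pairs can be ranked at M06-2X/def2-TZVP, and at ωB97M-V/def2-TZVP the ranking is unchanged in 33, reversed in none and lost, as too close, in none; this pair is part of that count.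

For a pair of the class that was not counted, take the difference at ωB97M-V/def2-TZVP to be its value at M06-2X/def2-TZVP: within 0.3 kcal/mol of that value eight times out of ten; the ranking is kept in 33 of 33 ranked pairs; single reaction energies are shifted at least twice as much, 3.4 kcal/mol against 0.1 kcal/mol in the median; the counts compare one setting with the other and give no verdict on either level.

Held against that rule, this pair's difference changes by 0.6 kcal/mol, outside the rule's 0.3 kcal/mol; the ranking is the same both times: the 4-(trifluoromethyl)phenyl member lies lower at M06-2X/def2-TZVP and at ωB97M-V/def2-TZVP.

How often such an estimate holds was counted on some computed cases of the class; for further cases it may hold less often.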